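Two bonds have to be made in `O=[C:4]=[C:9](Cl)Cl.N#CC[C:7]#[C:2]C(F)(F)F>>N#CC[C:7]1=[C:2](C(F)(F)F)[C:4](=O)[C:9]1(Cl)Cl`: C9-C7 and C4-C2. As drawn, neither partner has to lose a bond outright; C9-C4 drops to a single bond, and C2-C7 goes from a triple bond to a double bond. Read off the drawing, C2 carries the trifluoromethyl group, C7 carries the methylene with the cyano group, C9 carries both chlorine atoms and C4 keeps its oxygen. The product holds a ring of four carbon atoms. As drawn, from left to right, this step is a [2+2] cycloaddition of a ketene with an alkyne to a cyclobutenone.

What has to be known before anyone quotes a height for this step? How high is the saddle point, and is that height one number or several? Which kind of energy is being quoted, and does the choice alter the answer? And where does the path end?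

To pin the terms down, the level is ωB97M-V/def2-TZVP//B3LYP-D3(BJ)/def2-SVP in the gas phase, the energies are given in electronic energy and a barrier is counted from the separated molecules, unless something else is named. On those terms the calculation finds a barrier of 21.5 kcal/mol at ωB97M-V/def2-TZVP//B3LYP-D3(BJ)/def2-SVP in the gas phase, in electronic energy, above the separated molecules. Can that figure stand alone? The zero-point term is the next thing to ask about. With that term the step has a barrier of 21.4 kcal/mol at ωB97M-V/def2-TZVP//B3LYP-D3(BJ)/def2-SVP in the gas phase, in electronic energy with zero-point energy, above the separated molecules. At B3LYP-D3(BJ)/def2-SVP in the gas phase, electronic energy with zero-point energy in place of electronic energy moves the barrier, counted from the separated molecules, by 0.1 kcal/mol: the two values count as about the same.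

And enthalpy, the next kind on the way? Here the climb comes to a barrier of 21.3 kcal/mol at ωB97M-V/def2-TZVP//B3LYP-D3(BJ)/def2-SVP in the gas phase, in enthalpy, above the separated molecules. At B3LYP-D3(BJ)/def2-SVP in the gas phase, enthalpy in place of electronic energy moves the barrier, counted from the separated molecules, by 0.2 kcal/mol: the two values count as about the same.

What does free energy do to the height? Its harmonic form brings a barrier of 34.1 kcal/mol at ωB97M-V/def2-TZVP//B3LYP-D3(BJ)/def2-SVP in the gas phase, in free energy (harmonic, 1 atm), above the separated molecules. At B3LYP-D3(BJ)/def2-SVP in the gas phase, free energy (harmonic, 1 atm) in place of electronic energy raises the barrier, counted from the separated molecules, by 12.6 kcal/mol.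

What of the soft vibrations? The treatment of low modes after Grimme gives each vibration an entropy between that of a harmonic oscillator and that of a free rotor, the closer to the rotor the softer the vibration, and it leaves zero-point energy and enthalpy harmonic. That treatment brings a barrier of 35.3 kcal/mol at ωB97M-V/def2-TZVP//B3LYP-D3(BJ)/def2-SVP in the gas phase, in free energy (low modes after Grimme, 1 atm), above the separated molecules.

The standard state remains to be settled. The harmonic form at the molar standard state has a barrier of 32.2 kcal/mol at ωB97M-V/def2-TZVP//B3LYP-D3(BJ)/def2-SVP in the gas phase, in free energy (harmonic, 1 M), above the separated molecules. The low-mode treatment at that same standard state has a barrier of 33.4 kcal/mol at ωB97M-V/def2-TZVP//B3LYP-D3(BJ)/def2-SVP in the gas phase, in free energy (low modes after Grimme, 1 M), above the separated molecules.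

Where does the step lead? The path ends with a reaction energy of -52.1 kcal/mol at B3LYP-D3(BJ)/def2-SVP in the gas phase, in electronic energy, between the minima at the two ends of the path. The step has a reaction energy of -52.1 kcal/mol at ωB97M-V/def2-TZVP//B3LYP-D3(BJ)/def2-SVP in the gas phase, in electronic energy, between the minima at the two ends of the path.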